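`CS[C:4](=[S:3])[O:8][CH2:9][CH2:6]C(N)=O`

Take the structures first, class, and see what sits on the reacting atoms. C4 carries S3 by a double bond, O8 by a single bond, and a methylthio group. O8 is joined to the methylene carbon C9, C9 is joined to C6, and C6 bears H6 and a primary amide group. Here is the step as drawn: `CS[C:4](=[S:3])[O:8][CH2:9][CH2:6]C(N)=O>>CS[C:4]([SH:3])=[O:8].NC(=O)[CH:6]=[CH2:9]`

As drawn, from left to right, this step is a Chugaev elimination.

You can read the changes off the drawing. H6-S3 forms, while H6-C6 and C9-O8 break. C6-C9 rises to a double bond, O8-C4 rises to a double bond, and C4-S3 drops to a single bond.

What would you forecast from that alone? The forecaster pictured one cyclic transition state and no intermediate, so a single stage should carry the whole step. The forecaster reasoned that the amide carbonyl should make H6 acidic and should stabilise negative charge building at C6. It reasoned that the plain primary carbon C9 would give the carbon-oxygen bond no cause to loosen early. It argued that carbanion character at C6 would then expel O8. It concluded that hydrogen transfer should run ahead and that the carbon-oxygen bond should break later in the same stage. The forecaster assumed that the amide would lower the barrier of this elimination. The forecaster judged that the carbonyl forming at O8 would pay back part of the cost. With partial hydrogen transfer and a partly stretched carbon-oxygen bond at the saddle, the transition state should lie roughly midway between the two ends.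

Now walk the path. Unless something else is named, an energy here is an electronic energy at B3LYP-D3(BJ)/def2-SVP in the gas phase, and a barrier is counted from the minimum at the reactant end of the path. The bond orders are of Wiberg's kind, in the IAO basis.

Keep your eye on H6 and O8: 2% into the stretch of the path in which the bonds change, the electronic energy at B3LYP-D3(BJ)/def2-SVP in the gas phase stands at 17.1 kcal/mol above the minimum at the reactant end of the path; H6-S3 is 2.28 Å long (bond order 0.04), H6-C6 is 1.10 Å long (0.88), C9-O8 is 1.55 Å long (0.83).

Where does the transition state lie? The transition state lies at 56% of the stretch of the path in which the bonds change. Read H6-S3, H6-C6 and C9-O8 again at that saddle: 56% into the stretch of the path in which the bonds change, the electronic energy at B3LYP-D3(BJ)/def2-SVP in the gas phase stands at 36.1 kcal/mol above the minimum at the reactant end of the path; H6-S3 is 1.78 Å long (bond order 0.35), H6-C6 is 1.27 Å long (0.55), C9-O8 is 2.08 Å long (0.30).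

As to its place, the blind forecast that the transition state would be central holds: judged by how far the bond changes have come at the transition state, 49% on average (under 40% early, over 60% late), the transition state is central; the per cent of the stretch says where it lies on the way, which is another measure.

How many stages does the path have? The blind forecast that the path would run in one stage holds: the path has a single stage.

Do the bonds change together or one after the other? C9-O8 reaches half of its change at 46% of the stretch of the path in which the bonds change, and H6-C6 reaches half of its change at 60% of that stretch. At the transition state, C9-O8 is further along than H6-C6. On the sequence, the blind forecast that H6-C6 would change before C9-O8 along the path has the numbers leaning against it: they put C9-O8 ahead, though not by enough on every measure for a firm call.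

How high is the climb? The calculation gives a 42.8 kcal/mol barrier in electronic energy above the minimum at the reactant end of the path at ωB97M-V/def2-TZVP//B3LYP-D3(BJ)/def2-SVP in the gas phase, and the path itself carries a 36.1 kcal/mol barrier in electronic energy above the minimum at the reactant end of the path at B3LYP-D3(BJ)/def2-SVP in the gas phase. The blind forecast of 31.0 kcal/mol for the barrier in electronic energy above the minimum at the reactant end of the path at B3LYP-D3(BJ)/def2-SVP in the gas phase lies 5.1 kcal/mol under the calculated value.

At 56% of the stretch of the path in which the bonds change the path is not yet at its end: the energy there lies 31.6 kcal/mol above the minimum at the product end of the path. The step carries a reaction energy of 4.5 kcal/mol in electronic energy between the minima at the two ends of the path at B3LYP-D3(BJ)/def2-SVP in the gas phase.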